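Bonds to make and break in `Clc1ccc([C:7]([CH:3]=[C:5]=[O:1])=[O:2])cc1.C[C:10]#[C:8]C>>C[c:10]1[o:2][c:7](-c2ccc(Cl)cc2)[cH:3][c:5](=[O:1])[c:8]1C`: none breaks outright, while O2-C10 and C5-C8 form.

The step drawn here, read from left to right, is a [4+2] cycloaddition of an alpha-oxoketene with an alkyne to a 4H-pyran-4-one.

The alpha-oxoketene `[O:1]=[C:5]=[CH:3][C:7](=[O:2])c1ccc(Cl)cc1` is a short chain: O1 is double-bonded to C5, C5 is double-bonded to C3, C3 carries one hydrogen and is singly bonded to C7, and C7 is a carbonyl carbon with O2 on it and a para-chlorophenyl ring as its other substituent. The reacting atoms on this partner are O2, the carbonyl oxygen, and C5, the central ketene carbon, with C7 and C3 between them. In the alkyne `C[C:10]#[C:8]C`, C8 and C10 share the triple bond, and each carries one methyl group. The two alkyne ends are alike as drawn. The product `C[c:10]1[o:2][c:7](-c2ccc(Cl)cc2)[cH:3][c:5](=[O:1])[c:8]1C` has a six-membered ring, read round as O2, C7, C3, C5, C8, C10. In it, O2-C7 drops to a single bond, C7-C3 rises to a double bond, C3-C5 drops to a single bond, and C10-C8 drops from triple to double. C5 ends up as the ring carbonyl carbon bearing O1, flanked by C3 and C8; the methyl groups stand on the neighbouring ring atoms C8 and C10, and the aryl ring on C7, next to O2.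

The barriers told here are electronic energies, all at B3LYP-D3(BJ)/def2-SVP; each barrier stands above the separated molecules; a solvent model enters by single points alone, on the geometries optimised in the gas phase. This step's barrier stands at 13.1 kcal/mol in the gas phase and at 14.7 kcal/mol in a conductor-like polarizable continuum model of acetonitrile; the shift with the change of medium is +1.6 kcal/mol. In the class as counted, 277 steps, a median shift of +2.6 kcal/mol is found, and a span of +1.4 kcal/mol to +3.3 kcal/mol for eight of ten; this step belongs to those counted and lies within that span. When a further step of the class is taken up, add 2.6 kcal/mol to the value in the gas phase, and the result estimates that step's barrier in the conductor-like model of acetonitrile, plus or minus 1.2 kcal/mol, the span's greatest distance from the median; the margin is on the shift alone, not on how true the continuum model is. On the present step 13.1 kcal/mol plus 2.6 kcal/mol comes out at 15.7 kcal/mol, and the calculation in the conductor-like model of acetonitrile has 14.7 kcal/mol; the gap, 1.0 kcal/mol, lies inside the margin; had nothing been added, 1.6 kcal/mol would lie between the two. With the geometries unchanged, a better level, ωB97M-V/def2-TZVP, gives this step a gas-phase barrier of 20.6 kcal/mol.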